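`[N-:4]=[N+:5]=[O:8].CC(C)(C)[CH:7]=[CH2:9]>>CC(C)(C)[C@H:7]1[O:8][N:5]=[N:4][CH2:9]1`

`[N-:4]=[N+:5]=[O:8].COB(OC)[CH:7]=[CH2:9]>>COB(OC)[C@@H:7]1[O:8][N:5]=[N:4][CH2:9]1`

As drawn, from left to right, either reaction is a 1,3-dipolar cycloaddition of nitrous oxide to an alkene.

The single change between the two structures sits on the alkene: the tert-butyl member carries a tert-butyl group on C7, and the dimethoxyboryl member carries a dimethoxyboryl group on the same atom. In the tert-butyl group, C7 is joined to a carbon that holds three methyl groups; in the dimethoxyboryl group, C7 is joined straight to a boron atom that holds two methoxy groups. Everything else in the drawings is the same. The other partner in both members is nitrous oxide, a three-atom chain of N4, N5 and O8, drawn with a negative charge on N4 and a positive charge on N5. The alkene double bond runs between C7 and C9, and C9 is a methylene end. Two bonds form: O8-C7 and N4-C9. No bond breaks outright. O8-N5 drops to a single bond, and so does C7-C9. The changed group stands directly on C7, an atom that gains a bond, and it stays there. Each product is a neutral five-membered ring of C7, O8, N5, N4 and C9, with a double bond between N4 and N5 and the tert-butyl or dimethoxyboryl group on C7.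

All barriers here are electronic energies from one level, B3LYP-D3(BJ)/def2-SVP; gaps of 1.0 kcal/mol or less are left uncalled; one set of geometries, from the gas phase, serves both media; both members' barriers are counted from the separated molecules.

The barriers in the gas phase are 21.6 kcal/mol for the tert-butyl member and 20.1 kcal/mol for the dimethoxyboryl member, a gap of 1.5 kcal/mol with the dimethoxyboryl member as the lower.

The tert-butyl member's barrier stands at 21.7 kcal/mol and the dimethoxyboryl member's at 20.6 kcal/mol in a conductor-like polarizable continuum model of toluene; between the two lies a gap of 1.1 kcal/mol, the dimethoxyboryl member being the lower.

Going from the gas phase to the conductor-like model of toluene, the barrier of the tert-butyl member moves by +0.1 kcal/mol, that of the dimethoxyboryl member by +0.5 kcal/mol; the gap, the dimethoxyboryl member's barrier less the tert-butyl member's, goes from -1.5 kcal/mol to -1.1 kcal/mol: a move of 0.4 kcal/mol.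

Across 245 counted pairs of 216 reactions in this class, by size, the median move is 0.2 kcal/mol for a barrier and 0.2 kcal/mol for a gap, and eight gaps of ten move by 0.5 kcal/mol or less; the order that is called in the gas phase, in 136 pairs, stands in the conductor-like model of toluene in 129, is turned round in none and is too close to call in 7; this pair is among those counted.

When a further pair of the class is taken up, carry the gap over from the gas phase to the conductor-like model of toluene unchanged and allow 0.5 kcal/mol, which covers eight cases of ten; a single barrier moves no further here than a gap: 0.2 kcal/mol in the median against 0.2 kcal/mol; these numbers leave aside how near the continuum model comes to the truth.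

With 0.4 kcal/mol, the move of this pair's gap lies within the allowance of 0.5 kcal/mol; and the order stands: the lower barrier is the dimethoxyboryl member's in the gas phase and in the conductor-like model of toluene.

How often such an estimate holds was counted on some computed cases of the class; for further cases it may hold less often.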